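Two new bonds have to be made in `CC(C)/[CH:6]=[S+:4]/[O-:8].COC[CH:1]=[CH2:7]>>COC[C@@H:1]1[O:8][S:4][C@H:6](C(C)C)[CH2:7]1`: C6-C7 and O8-C1. The drawing shows no bond that breaks outright, but C6-S4 drops to a single bond and C7-C1 drops to a single bond. On the left, S4 carries a formal positive charge and O8 a formal negative one, while C6 bears the isopropyl group. In the alkene, C1 bears the methoxymethyl group and C7 is the methylene end. The drawn product is a ring of five atoms: C1, O8, S4, C6 and C7.

The step drawn here, read from left to right, is a 1,3-dipolar cycloaddition of a sulfine (a thiocarbonyl oxide) to an alkene. This sulfine has two forms, and this step starts from the one with the larger group on carbon across from the oxygen; its barrier and reaction energy count from that form alone.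

The saddle point and the minima on both sides were optimised at B3LYP-D3(BJ)/def2-SVP in gas phase, and every other level in this discussion is a single point on those geometries. At that saddle point the reacting atoms form a ring of five atoms, and the transition state is endo. How high is the barrier to this ring, and how far does that number differ from level to level? The discussion concerns this one saddle point, and it ranks none of the levels. All the energies that come now share one convention. Unless the sentence names something else, read every energy as electronic energy at B3LYP-D3(BJ)/def2-SVP in the gas phase and every barrier as measured from the separated molecules.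

For the climb from the reactants to the saddle point, the calculation arrives at a 7.5 kcal/mol barrier at B3LYP-D3(BJ)/def2-SVP in the gas phase, in electronic energy, above the separated molecules. The whole step, from reactants to product, comes to a -47.0 kcal/mol reaction energy at B3LYP-D3(BJ)/def2-SVP in the gas phase, in electronic energy, between the separate, relaxed molecules of the two sides.

Three of the other levels share one functional and differ in basis set. They come next. The one that uses the basis set of the geometry gives a 12.4 kcal/mol barrier at ωB97X-D/def2-SVP//B3LYP-D3(BJ)/def2-SVP in the gas phase, in electronic energy, above the separated molecules, with a -52.3 kcal/mol reaction energy at ωB97X-D/def2-SVP//B3LYP-D3(BJ)/def2-SVP in the gas phase, in electronic energy, between the separate, relaxed molecules of the two sides for the whole step. For this level, in electronic energy in the gas phase, the change from B3LYP-D3(BJ)/def2-SVP to ωB97X-D/def2-SVP//B3LYP-D3(BJ)/def2-SVP raises the barrier, counted from the separated molecules, by 4.9 kcal/mol. The second member of the series has a 21.1 kcal/mol barrier at ωB97X-D/def2-TZVP//B3LYP-D3(BJ)/def2-SVP in the gas phase, in electronic energy, above the separated molecules, and beside it stands a -34.6 kcal/mol reaction energy at ωB97X-D/def2-TZVP//B3LYP-D3(BJ)/def2-SVP in the gas phase, in electronic energy, between the separate, relaxed molecules of the two sides. Here, in electronic energy in the gas phase, the change from B3LYP-D3(BJ)/def2-SVP to ωB97X-D/def2-TZVP//B3LYP-D3(BJ)/def2-SVP raises the barrier, counted from the separated molecules, by 13.6 kcal/mol. The third member has a 15.5 kcal/mol barrier at ωB97X-D/6-311+G(d,p)//B3LYP-D3(BJ)/def2-SVP in the gas phase, in electronic energy, above the separated molecules, alongside a -45.3 kcal/mol reaction energy at ωB97X-D/6-311+G(d,p)//B3LYP-D3(BJ)/def2-SVP in the gas phase, in electronic energy, between the separate, relaxed molecules of the two sides. There, in electronic energy in the gas phase, the change from B3LYP-D3(BJ)/def2-SVP to ωB97X-D/6-311+G(d,p)//B3LYP-D3(BJ)/def2-SVP raises the barrier, counted from the separated molecules, by 8.0 kcal/mol.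

Two levels remain, and each brings a different functional. What do they give for the same saddle point? The first yields a 10.5 kcal/mol barrier at M06-2X/6-31G(d)//B3LYP-D3(BJ)/def2-SVP in the gas phase, in electronic energy, above the separated molecules, paired with a -55.4 kcal/mol reaction energy at M06-2X/6-31G(d)//B3LYP-D3(BJ)/def2-SVP in the gas phase, in electronic energy, between the separate, relaxed molecules of the two sides. For this one, in electronic energy in the gas phase, the change from B3LYP-D3(BJ)/def2-SVP to M06-2X/6-31G(d)//B3LYP-D3(BJ)/def2-SVP raises the barrier, counted from the separated molecules, by 3.0 kcal/mol. The last yields a 15.2 kcal/mol barrier at PBE0-D3(BJ)/def2-TZVP//B3LYP-D3(BJ)/def2-SVP in the gas phase, in electronic energy, above the separated molecules, paired with a -37.5 kcal/mol reaction energy at PBE0-D3(BJ)/def2-TZVP//B3LYP-D3(BJ)/def2-SVP in the gas phase, in electronic energy, between the separate, relaxed molecules of the two sides. In this final case, in electronic energy in the gas phase, the change from B3LYP-D3(BJ)/def2-SVP to PBE0-D3(BJ)/def2-TZVP//B3LYP-D3(BJ)/def2-SVP raises the barrier, counted from the separated molecules, by 7.7 kcal/mol.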